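`FC(F)[C:4]1=[CH:9][C:2](=[O:8])[C:3](=[O:6])[O:1]1`

A student asks: what does swapping the difluoromethyl group on C4 for an isobutyl group do to the loss of carbon monoxide from this ring?

Start with the drawing, before any energy. The difluoromethyl member reacts as `FC(F)[C:4]1=[CH:9][C:2](=[O:8])[C:3](=[O:6])[O:1]1>>FC(F)[C:4]([CH:9]=[C:2]=[O:8])=[O:1].[C-:3]#[O+:6]`, and the isobutyl member starts from `CC(C)C[C:4]1=[CH:9][C:2](=[O:8])[C:3](=[O:6])[O:1]1`. Both are five-membered rings of O1, C3, C2, C9 and C4, with carbonyl groups side by side on C3 and C2. Two bonds break, O1-C3 and C3-C2, and C3 leaves with O6 as carbon monoxide. In the open product, O1-C4 and C2-C9 rise to double bonds and C9-C4 drops to a single bond, while in the carbon monoxide C3-O6 rises to a triple bond. The varied group stands on C4. C4 holds neither breaking bond, but it is bonded to O1, which holds one of them. The group therefore sits next to an atom that loses a bond.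

From the structures alone, the forecaster reasoned that O1 would turn toward a carbonyl with C4 as O1-C3 stretched, leaving positive character on C4. It reasoned that anything feeding density into C4 would help such a transition state. The isobutyl group should support that character, and the difluoromethyl group should drain density from C4. The forecaster expected the isobutyl member to have the lower barrier, and it guessed a size for the gap.

The level is ωB97M-V/def2-TZVP//B3LYP-D3(BJ)/def2-SVP in the gas phase and the energies are given in electronic energy, unless something else is named; a barrier is counted from the reactant at its lowest located minimum. On the order of the two members, the blind forecast that the isobutyl member would have the lower barrier does not hold: the barrier in electronic energy above the reactant at its lowest located minimum at ωB97M-V/def2-TZVP//B3LYP-D3(BJ)/def2-SVP in the gas phase for the difluoromethyl member, 24.6 kcal/mol, is lower than that for the isobutyl member, 27.9 kcal/mol. As for the size of the gap, the blind forecast of 3.0 kcal/mol for the gap by which the isobutyl member would lie below the other, both barriers taken in electronic energy above the reactant at its lowest located minimum at ωB97M-V/def2-TZVP//B3LYP-D3(BJ)/def2-SVP in the gas phase, came out 6.3 kcal/mol too large. Read from one member to the other, the barrier in electronic energy above the reactant at its lowest located minimum at ωB97M-V/def2-TZVP//B3LYP-D3(BJ)/def2-SVP in the gas phase of the isobutyl member lies 3.3 kcal/mol above that of the difluoromethyl member.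

Now look inside the transition states, where the bond orders are of Wiberg's kind, in the IAO basis and the charges are IAO charges, at B3LYP-D3(BJ)/def2-SVP. The group stands on C4, and C4 is bonded to O1. The bonds to ask about are O1-C3 and then C3-C2. Taking those two in each member, at the transition state of the difluoromethyl member, C3-C2 is less advanced than O1-C3, and at the transition state of the isobutyl member, C3-C2 is less advanced than O1-C3. Across the reacting atoms, the two members are about the same in the mean share of their change in bond order that the two breaking bonds have made, the charge on O1 and the charge on C2, all at the transition state. On the position along the path, the transition state is late in both members. How evenly the bonds change is put in one number: the synchronicity at the transition state of the difluoromethyl member, 0.82, is smaller than that at the transition state of the isobutyl member, 0.88.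

C3 is the atom that both breaking bonds share. At that atom, the charge on C3 at the transition state of the isobutyl member, 0.27 e, is more negative than that at the transition state of the difluoromethyl member, 0.30 e.

The step ends in carbon monoxide and a ketene, `O=C=CC(=O)C(F)F` for the difluoromethyl member and `CC(C)CC(=O)C=C=O` for the isobutyl member. At that end of the step, the reaction energy in electronic energy between the separate, relaxed molecules of the two sides at ωB97M-V/def2-TZVP//B3LYP-D3(BJ)/def2-SVP in the gas phase for the difluoromethyl member, 9.9 kcal/mol, is lower than that for the isobutyl member, 14.3 kcal/mol. Finally, the barrier in electronic energy above the reactant at its lowest located minimum at B3LYP-D3(BJ)/def2-SVP in the gas phase for the isobutyl member, 27.4 kcal/mol, is higher than that for the difluoromethyl member, 23.9 kcal/mol.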